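`[H]/N=[C:4](\[NH-:6])[N@@+:2]1(N)C[C:3]1=C`

Two bonds carry this rearrangement: N6-C3 forms and N2-C3 breaks. The reactant is `[H]/N=[C:4](\[NH-:6])[N@@+:2]1(N)C[C:3]1=C`, and the whole change is written `[H]/N=[C:4](\[NH-:6])[N@@+:2]1(N)C[C:3]1=C>>[H]/N=[C:4]1\[NH:6][C:3](=C)C[N:2]1N`. In the reactant, N2 is a ring nitrogen with a formal positive charge. It belongs to a ring of three atoms, whose other members are a methylene carbon and C3, and C3 bears a methylene group outside the ring through a double bond. N2 also holds an amino group and the carbon C4. C4 is drawn with a double bond to an imine nitrogen and a single bond to N6, which has one hydrogen and a formal negative charge. The two charges therefore stand two bonds apart, on N2 and N6, with C4 as the link.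

In the product `[H]/N=[C:4]1\[NH:6][C:3](=C)C[N:2]1N` both formal charges are gone. N6 is now attached to C3, and N2 keeps only its methylene neighbour, C4 and the amino group. The ring of three atoms has opened and a ring of five atoms has taken its place, running through C4, N6, C3, the methylene carbon and N2. The double bond from C3 to the outer methylene group and the imine on C4 are drawn the same on both sides. C3 thus passes from one nitrogen to the other across C4, and the reacting atoms N2, C4, N6 and C3 make up a ring of four atoms at the transition state.

Three questions are open. Where on the path does the transition state lie? How do the making of one bond and the breaking of the other stand to each other there? How high is the barrier?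

Two conventions come before any number: bond orders are Wiberg bond orders in the IAO basis, and energies are given in electronic energy at B3LYP-D3(BJ)/def2-SVP in the gas phase, unless something else is named, and a barrier is counted from the minimum at the reactant end of the path.

The walk starts at the reactant end, where the things to look at are the distance from N6 to C3 and the state of the ring bond. The calculation gives that at 3% of the stretch of the path in which the bonds change the electronic energy at B3LYP-D3(BJ)/def2-SVP in the gas phase is 11.3 kcal/mol above the minimum at the reactant end of the path, with N6-C3 at 2.30 Å (bond order 0.09), N2-C3 at 1.49 Å (0.87).

The next thing to look for is the top of the profile and its place on the path. According to the calculation, the transition state comes at 25% of the stretch of the path in which the bonds change, and judged by how far the bond changes have come, the transition state is early. On the relation of the two bonds, at the transition state, N6-C3 and N2-C3 are about equally far along. The profile itself is simple in form: the path has a single stage.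

For the height of the top, the calculation gives a barrier of 22.6 kcal/mol in electronic energy above the minimum at the reactant end of the path at B3LYP-D3(BJ)/def2-SVP in the gas phase. A single-point energy on the same geometries gives a barrier of 24.3 kcal/mol in electronic energy above the minimum at the reactant end of the path at ωB97M-V/def2-TZVP//B3LYP-D3(BJ)/def2-SVP in the gas phase.

What remains is the product end, where the same two distances and the energy are read again. There the calculation gives that at 98% of the stretch of the path in which the bonds change the electronic energy at B3LYP-D3(BJ)/def2-SVP in the gas phase is -52.4 kcal/mol above the minimum at the reactant end of the path, with N6-C3 at 1.44 Å (bond order 1.02), N2-C3 at 2.24 Å (0.02).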